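`CCC[c:9]1[n:8][n:7][cH:10][n:11][n:2]1.C[C:4]#[CH:5]>>CCC[C@:9]12[N:8]=[N:7][C@H:10]([N:11]=[N:2]1)[CH:5]=[C:4]2C`

`CCC[c:9]1[n:8][n:7][cH:10][n:11][n:2]1.[CH:4]#[CH:5]>>CCC[C@:9]12[N:8]=[N:7][C@H:10]([N:11]=[N:2]1)[CH:5]=[CH:4]2`

Read from left to right, both reactions drawn here are of one class: each is a Diels-Alder reaction of an azine with an alkyne.

The single change stands on C4: the methyl member carries a methyl group there, the hydrogen member a hydrogen. The azine is the same in both, a six-membered ring of four nitrogens and two carbons, with a propyl chain on C9 and a hydrogen on C10. Those two carbons sit opposite each other in the ring. The alkyne is propyne in the methyl member and acetylene in the hydrogen member, and C5 bears a hydrogen in each.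

The alkyne spans the ring: C9-C4 forms and C10-C5 forms, two new carbon-carbon bonds, and no bond is drawn as breaking. C4-C5 drops from a triple to a double bond. In the azine ring, C9-N2, C9-N8, N11-C10 and N7-C10 drop to single bonds, while N2-N11 and N8-N7 rise to double bonds. The changed group therefore stands directly on an atom that gains a bond.

Each product is a bridged bicycle with C9 and C10 as bridgeheads, joined by three two-atom bridges: N8-N7, N2-N11 and C4-C5. The propyl chain stays on C9, and in the methyl member's product the methyl group stays on C4, the alkene carbon bonded to C9.

Two barriers that lie 1.0 kcal/mol or less apart count as too close to call; every barrier below is an electronic energy in the gas phase; each structure is the one optimised at B3LYP-D3(BJ)/def2-SVP, whatever the level of its energy; the zero of both barriers is the separated molecules. At B3LYP/def2-SVP, the methyl member has a barrier of 22.6 kcal/mol and the hydrogen member one of 20.6 kcal/mol; the hydrogen member's is the lower by 2.0 kcal/mol. At B3LYP-D3(BJ)/def2-SVP the barrier is 14.8 kcal/mol for the methyl member and 13.8 kcal/mol for the hydrogen member: 1.0 kcal/mol apart, and so too close to call. The methyl member's barrier moves by -7.8 kcal/mol from B3LYP/def2-SVP to B3LYP-D3(BJ)/def2-SVP, the hydrogen member's by -6.8 kcal/mol; the hydrogen member's barrier less the methyl member's makes a gap of -2.0 kcal/mol before the change and of -1.0 kcal/mol after, a move of 1.0 kcal/mol. For the 50 pairs counted in this class, which 50 reactions make up, by size, the median move is 8.0 kcal/mol for a barrier and 0.9 kcal/mol for a gap, and eight gaps of ten move by 1.2 kcal/mol or less; the order that is called at B3LYP/def2-SVP, in 28 pairs, stands at B3LYP-D3(BJ)/def2-SVP in 15, is turned round in none and is too close to call in 13; this pair is one of those counted. If a further pair of this class is in question, the gap at B3LYP/def2-SVP stands for the gap at B3LYP-D3(BJ)/def2-SVP, give or take 1.2 kcal/mol in eight cases of ten; against a gap's 0.9 kcal/mol, a barrier's own median move is 8.0 kcal/mol: twice as much or more; what is counted is what the change of level does to a pair's gap, not the error of either level. This pair's gap moves by 1.0 kcal/mol, within the allowance of 1.2 kcal/mol; the pair's order, called at B3LYP/def2-SVP, comes too close to call at B3LYP-D3(BJ)/def2-SVP.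

How often such an estimate holds was counted on some computed cases of the class; for further cases it may hold less often.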